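Let us stand at the board and read what is drawn: `CC[C:6]#[N+:3][CH2-:7].COC(=O)C[C:5](C)=[CH2:9]>>CC[C:6]1=[N:3][CH2:7][CH2:9][C@@:5]1(C)CC(=O)OC`. C6 carries an ethyl group and is triply bonded to N3, which bears the formal positive charge. C7, a methylene end on N3, bears the formal negative charge. In the other partner, C9 is a terminal methylene doubly bonded to C5, and C5 carries a methyl group and a methylene bearing the methyl ester group. Across the arrow, C6-C5 and C7-C9 form, C6-N3 drops to a double bond, and C5-C9 drops to a single bond. The product holds a five-membered ring.

The step drawn here, read from left to right, is a 1,3-dipolar cycloaddition of a nitrile ylide to an alkene.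

How high is the climb to the saddle point of this step? One saddle point can carry several numbers, so which kind of energy do we quote? And from which starting point do we count?

We need a convention on the board: what follows is electronic energy at ωB97M-V/def2-TZVP on geometries from B3LYP-D3(BJ)/def2-SVP in the gas phase, with each barrier counted from the separated molecules, wherever nothing else is named. On that footing the calculation gives the step a 5.6 kcal/mol barrier in electronic energy above the separated molecules at ωB97M-V/def2-TZVP//B3LYP-D3(BJ)/def2-SVP in the gas phase. Next on our ladder of energies stands a 6.7 kcal/mol barrier in electronic energy with zero-point energy above the separated molecules at ωB97M-V/def2-TZVP//B3LYP-D3(BJ)/def2-SVP in the gas phase. The enthalpy of activation is the enthalpy difference between the transition state and the starting molecules: the electronic energy gap with the zero-point and thermal terms included. For this step we write down a 6.2 kcal/mol barrier in enthalpy above the separated molecules at ωB97M-V/def2-TZVP//B3LYP-D3(BJ)/def2-SVP in the gas phase. Free energy comes next, and the climb comes out as a 20.2 kcal/mol barrier in free energy (harmonic, 1 atm) above the separated molecules at ωB97M-V/def2-TZVP//B3LYP-D3(BJ)/def2-SVP in the gas phase. Now we change the treatment of the low modes, and the board reads a 20.5 kcal/mol barrier in free energy (low modes after Grimme, 1 atm) above the separated molecules at ωB97M-V/def2-TZVP//B3LYP-D3(BJ)/def2-SVP in the gas phase. The standard state is the last rung. With the harmonic treatment we have an 18.3 kcal/mol barrier in free energy (harmonic, 1 M) above the separated molecules at ωB97M-V/def2-TZVP//B3LYP-D3(BJ)/def2-SVP in the gas phase. With the low modes treated after Grimme we have an 18.6 kcal/mol barrier in free energy (low modes after Grimme, 1 M) above the separated molecules at ωB97M-V/def2-TZVP//B3LYP-D3(BJ)/def2-SVP in the gas phase.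

Now the starting point of the count. The calculation also has an 11.4 kcal/mol barrier in electronic energy above the complex of the two partners at ωB97M-V/def2-TZVP//B3LYP-D3(BJ)/def2-SVP in the gas phase. On the same footing, free energy gives a 14.0 kcal/mol barrier in free energy (harmonic, 1 M) above the complex of the two partners at ωB97M-V/def2-TZVP//B3LYP-D3(BJ)/def2-SVP in the gas phase. How far apart do the two zeros lie on the geometries themselves? Counted from the complex of the two partners the barrier in electronic energy at B3LYP-D3(BJ)/def2-SVP in the gas phase is 7.5 kcal/mol higher than counted from the separated molecules. The depth of the complex is no sharp number here: in a double-zeta basis close partners borrow each other's basis functions, and that lowers both the complex and the transition state by a few kcal/mol against the separated molecules.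

Where does the step lead? The step has a reaction energy that comes to -64.0 kcal/mol in electronic energy between the minima at the two ends of the path at B3LYP-D3(BJ)/def2-SVP in the gas phase. The path has a reaction energy that comes to -71.7 kcal/mol in electronic energy between the minima at the two ends of the path at ωB97M-V/def2-TZVP//B3LYP-D3(BJ)/def2-SVP in the gas phase.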